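Which oxygen holds the alcohol proton at the transition state of this step, and how firmly? The reaction as drawn: `CC[C@@H](c1cc2c(cc1NC(=O)Nc1ccc(Cl)cc1)OCCO2)[OH:7].Cn1cc[n+:6]([C:9](C)=O)c1.CC(C)C(=O)[O-:8]>>CC[C@@H](c1cc2c(cc1NC(=O)Nc1ccc(Cl)cc1)OCCO2)[O:7][C:9](C)=O.CC(C)C(=O)[OH:8].Cn1cc[n:6]c1`. As drawn, the step is an acyl transfer from an acyl imidazolium ion to an alcohol, with a carboxylate taking the proton.

Reading the labels: in the substrate, O7 carries H7 and is attached to a stereocentre that also bears an ethyl group and an aromatic ring. The ring carbon next to that attachment bears a urea group carrying a para-chlorophenyl ring, and the aromatic ring is fused to a six-membered ring with two oxygens. C9 is the acetyl carbon of the acetyl methylimidazolium, bonded to N6 of a five-membered ring that has the positive formal charge. O8 is an oxygen of the isobutyrate, which has the negative formal charge. All three products are drawn neutral. Comparing both sides: O7-C9 forms and H7-O8 forms, while C9-N6 breaks and O7-H7 breaks.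

Two things are open, then. What holds H7 in the transition structure? What holds C9 there?

A note on terms: GFN2-xTB gave the bond orders, of Wiberg's kind.

For scale, the two drawn bonds to H7 are O7-H7 at 0.99 Å at the path's start and H7-O8 at 1.00 Å at the end of the path. At the transition state H7 has two oxygen partners, with O7-H7 measuring 1.26 Å at the saddle point and H7-O8 at 1.16 Å in the transition state. The same two bonds carry O7-H7 with a bond order of 0.35 and H7-O8 with a bond order of 0.48.

Now C9. Its two drawn bonds, for scale, are C9-N6 at 1.46 Å at the reactant end of the path and O7-C9 at 1.34 Å at the product end. C9 has two partners as well, with O7-C9 at 1.75 Å in the transition structure and C9-N6 at 1.55 Å at the saddle point. Their bonds carry O7-C9 with a bond order of 0.50 and C9-N6 with a bond order of 0.76.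

What is the barrier, and where does the step finish? For the energies, counting starts at the minimum at the start of the path, in gas-phase electronic energy; at the reactant end the molecules lie together as a single complex. The source of structures and energies is OrbMol v2 (a neural network potential). The potential was built to copy ωB97M-V/def2-TZVPD. Every electronic energy includes a correction from a small network trained on like steps at the potential's target DFT level. The calculation arrives at a barrier of 15.0 kcal/mol. The step comes out with a -10.0 kcal/mol reaction energy from the first minimum to the last, where the products lie together as one complex. The barrier is counted from one conformer and arrangement of the partners, and a lower one may exist. Zero-point energy is left out of the electronic energies, and a hydrogen moves in this step. Not drawn is a hydrogen bond at the end, from the former H7 to a carbonyl oxygen (one bond from C9). Not drawn is a hydrogen bond at all three points, from a hydrogen on nitrogen that stays on its atom to an oxygen (two bonds from O8). The drawing leaves out a hydrogen bond from a hydrogen on nitrogen of the substrate that stays on its atom to a carboxylate oxygen of the isobutyrate (two bonds from O8), present at the start and at the transition state. The path ends with the imidazole off the carbon, and a shallow adduct in between cannot be ruled out at the reference level.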